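In the reaction `CC(C)C[C:10](=[O:2])[CH:3]=[C:7]=[O:9].C[C:6]#[CH:1]>>CC(C)C[c:10]1[o:2][c:6](C)[cH:1][c:7](=[O:9])[cH:3]1`, the ketone carbon C10 carries an isobutyl group on one side and the ketene unit on the other, while the alkyne carries a methyl group on C6 and a hydrogen on C1. The step drawn here, read from left to right, is a [4+2] cycloaddition of an alpha-oxoketene with an alkyne to a 4H-pyran-4-one. In the alpha-oxoketene, C10 holds the carbonyl oxygen O2 and is joined to C3, a carbon with one hydrogen, and C3 is doubly bonded to the ketene carbon C7, which holds O9. Two bonds form between the partners. O2-C6 joins the carbonyl oxygen to the methyl-bearing alkyne carbon, and C7-C1 joins the ketene carbon to the alkyne carbon with the hydrogen. Within the former oxoketene chain, O2-C10 drops to a single bond, C10-C3 rises to a double bond, and C3-C7 drops to a single bond. C6-C1, triple in the alkyne, is a double bond in the product. The product `C[c:6]1[cH:1][c:7](=[O:9])[cH:3][c:10](CC(C)C)[o:2]1` has a six-membered ring of O2, C6, C1, C7, C3 and C10, with O9 as the carbonyl oxygen on C7. As its zero a barrier has the separated molecules; the geometries are those optimised in the gas phase, and a solvent model enters by single-point energies on them; every barrier here is an electronic energy at B3LYP-D3(BJ)/def2-SVP. For this step the calculation gives a barrier of 12.2 kcal/mol in the gas phase and of 15.0 kcal/mol in a conductor-like polarizable continuum model of acetonitrile, a shift of +2.8 kcal/mol with the change of medium. Looking at all 277 counted steps of this class, the shifts centre on a median of +2.6 kcal/mol, with eight of ten inside +1.4 kcal/mol to +3.3 kcal/mol; this step is one of the counted; it lies within that span. As for a further step of this class, add 2.6 kcal/mol to its barrier in the gas phase to estimate the one in the conductor-like model of acetonitrile, the margin being 1.2 kcal/mol, the farthest that the span runs from its median; the margin takes up the spread of the shift: how near a continuum model comes to a real solvent is another matter. This step's barrier by the rule is 12.2 kcal/mol plus 2.6 kcal/mol, which is 14.8 kcal/mol; the calculation in the conductor-like model of acetonitrile gives 15.0 kcal/mol, so that 0.2 kcal/mol lies between the two, inside the margin; had nothing been added, 2.8 kcal/mol would lie between the two. This step's gas-phase barrier is better taken from ωB97M-V/def2-TZVP, which on the same geometries gives 20.1 kcal/mol.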